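`[CH2:3]=[O+:1][O-:4].CC(=O)/[CH:8]=[CH:2]/C(F)(F)F`

Read as drawn, the two reactions join the carbonyl oxide `[CH2:3]=[O+:1][O-:4]` to an alkene with an acetyl group on C8, and they differ in one group only: C2 carries a trifluoromethyl group in `CC(=O)/[CH:8]=[CH:2]/C(F)(F)F` and a chlorine atom in `CC(=O)/[CH:8]=[CH:2]/Cl`. The varied group therefore stands directly on an atom that gains a bond. C3-C2 and O4-C8 form, while C3-O1 and C2-C8 each drop to a single bond. Each product is a five-membered ring, `CC(=O)[C@H]1OOC[C@@H]1C(F)(F)F` for the trifluoromethyl member and `CC(=O)[C@H]1OOC[C@@H]1Cl` for the chloro member.

From the structures one would expect the filled orbital of the dipole to meet the empty orbital of the alkene. The forecaster reasoned that whatever lowered that empty orbital would ease the encounter. The forecaster reasoned that the trifluoromethyl group would do this through the sigma framework alone. Chlorine should also withdraw inductively, but the forecaster reasoned that its lone pairs would donate into the pi system and would blunt the effect. The forecaster expected the trifluoromethyl member to have the lower barrier. Both groups should withdraw and the acetyl group should do the main activating work in either member, so the forecaster expected a small gap.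

The level is ωB97M-V/def2-TZVP//B3LYP-D3(BJ)/def2-SVP in the gas phase and the energies are given in electronic energy, unless something else is named; a barrier is counted from the separated molecules. As to the direction of the effect, the blind forecast that the trifluoromethyl member would have the lower barrier holds: the barrier in electronic energy above the separated molecules at ωB97M-V/def2-TZVP//B3LYP-D3(BJ)/def2-SVP in the gas phase for the trifluoromethyl member, -9.4 kcal/mol, is lower than that for the chloro member, -6.0 kcal/mol. The blind forecast of 1.5 kcal/mol for the gap by which the trifluoromethyl member would lie below the other, both barriers taken in electronic energy above the separated molecules at ωB97M-V/def2-TZVP//B3LYP-D3(BJ)/def2-SVP in the gas phase, came out 1.9 kcal/mol too small, which counts as a hit. In the calculation, the barrier in electronic energy above the separated molecules at ωB97M-V/def2-TZVP//B3LYP-D3(BJ)/def2-SVP in the gas phase of the chloro member lies 3.4 kcal/mol above that of the trifluoromethyl member. A second pair of barriers comes from the level of the geometries, where the barrier in electronic energy above the separated molecules at B3LYP-D3(BJ)/def2-SVP in the gas phase for the chloro member, -9.4 kcal/mol, is higher than that for the trifluoromethyl member, -12.5 kcal/mol.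

The transition states come next. Bond orders are Wiberg bond orders in the IAO basis and charges are IAO charges, at B3LYP-D3(BJ)/def2-SVP. Along the path, the transition state is early in both members. The question then turns to C3-C2, the bond at the carbon that carries the varied group. The share of its change in bond order that C3-C2 has made at the transition state of the chloro member, 20%, is larger than that at the transition state of the trifluoromethyl member, 5%. At the other forming bond, the share of its change in bond order that O4-C8 has made at the transition state of the chloro member, 15%, is larger than that at the transition state of the trifluoromethyl member, 4%. Within the trifluoromethyl member the two can be set against each other: at the transition state of the trifluoromethyl member, C3-C2 and O4-C8 are about equally far along.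

The charges can be read in the same way. On C2, the atom that carries the varied group, the charge on C2 at the transition state of the chloro member, -0.15 e, is more positive than that at the transition state of the trifluoromethyl member, -0.20 e. At the remaining reacting atoms, the two members are about the same in the charge on C3, the charge on O4 and the charge on C8, all at the transition state. At the far end of the step, the reaction energy in electronic energy between the separate, relaxed molecules of the two sides at ωB97M-V/def2-TZVP//B3LYP-D3(BJ)/def2-SVP in the gas phase for the chloro member, -69.9 kcal/mol, is higher than that for the trifluoromethyl member, -73.7 kcal/mol.

Does the barrier go along with how far C3-C2 has come at the transition state?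

In this pair the lower barrier in electronic energy above the separated molecules at ωB97M-V/def2-TZVP//B3LYP-D3(BJ)/def2-SVP in the gas phase goes with the smaller share of its change in bond order that C3-C2 has made at the transition state.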